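`FC(F)(F)c1cccc(CC[S@H+:7][SiH2-:6])c1`

The bonds to make and to break are Si6-H7 and S7-H7, respectively, in `FC(F)(F)c1cccc(CC[S@H+:7][SiH2-:6])c1>>FC(F)(F)c1cccc(CC[S:7][SiH3:6])c1`. The step drawn here, read from left to right, is a shift of a hydrogen from sulfur to silicon in the Lewis adduct of a silylene with a single thiol molecule, the second half of the insertion into the S-H bond, computed in the gas phase. In the reactant, S7 carries three bonds, to H7, to Si6 and to a methylene carbon, and it bears a formal positive charge. Si6 bears the formal negative charge and holds two hydrogens besides its bond to S7. The labelled drawing gives S7 a defined configuration. The methylene carbon on S7 is one end of a two-carbon chain, and the other end of that chain is attached to a benzene ring. A trifluoromethyl group stands meta to the chain on that ring. The new bond Si6-H7 gives silicon a third hydrogen and makes it a silyl group. S7-H7 is lost, and S7 ends with two bonds, to Si6 and to the methylene carbon. The product is a neutral thioether with no formal charges, and S7 is no stereocentre in its drawing. The structures are the gas-phase ones throughout, and a solvent model is laid on them in single-point calculations; the zero of every barrier is the reactant at its lowest located minimum; the barriers told here are electronic energies, all at B3LYP-D3(BJ)/def2-SVP. For this step a barrier of 17.0 kcal/mol in the gas phase stands beside one of 18.8 kcal/mol in a conductor-like polarizable continuum model of toluene: a change of +1.8 kcal/mol. In the class as counted, 141 steps, the same change of medium shifts the barrier by +2.0 kcal/mol in the median, and by +1.5 kcal/mol to +2.4 kcal/mol in eight of ten; this step belongs to those counted and lies within that span. Should a further step of the class come up, add 2.0 kcal/mol to its barrier in the gas phase to estimate the one in the conductor-like model of toluene; that estimate has a margin of 0.5 kcal/mol, the farthest that the span runs from its median; that margin is on the change of medium alone. Worked through for this step, 17.0 kcal/mol plus 2.0 kcal/mol equals 19.0 kcal/mol, beside 18.8 kcal/mol computed in the conductor-like model of toluene, so that 0.2 kcal/mol lies between the two, inside the margin; the barrier in the gas phase, left as it is, lies 1.8 kcal/mol from the value computed in the conductor-like model of toluene.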